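Let us put two reactions on the board and take our time with them. Here is the first reaction, `O/N=[CH:7]\[C:5](=[O:4])[NH:2]O>>[O+:4]#[C-:5].O/N=[CH:7]\[NH:2]O`, and here is the second reaction, `C=[C:11](/[N:9]=C/N)[C:6](N)=O>>C=[C-:11]/[N+:9](C=[NH2+])=[C:6](\N)[O-]`. Do their barriers keep their order and their distance from each other on the way from electronic energy to free energy?

We begin with the first reaction and read its reactant, `O/N=[CH:7]\[C:5](=[O:4])[NH:2]O`. It is an open chain with two nitrogen-oxygen ends. At one end sits an oxime: a hydroxyl group on a nitrogen that is doubly bonded to C7, and C7 carries one hydrogen. C7 is bonded to the carbonyl carbon C5, whose oxygen is O4. On the far side of C5 stands N2, which carries one hydrogen and a hydroxyl group of its own; we are looking at an amide with a hydroxyl group on its nitrogen. C5 is the bridge between C7 and N2. Now the changes. C5-C7 breaks, N2-C5 breaks, and N2-C7 forms. The bridge is taken out and its two neighbours join. What leaves is C5 with O4, carbon monoxide, `[O+:4]#[C-:5]`, drawn with a triple bond and a formal charge on each atom. What remains is `O/N=[CH:7]\[NH:2]O`, in which the oxime carbon C7 bears N2 directly, with both hydroxyl groups still in place. At the saddle point three of the four labelled atoms, N2, C5 and C7, form a ring, and O4 stands outside it. We also count the bonds to hydrogen in the reactant: two on oxygen, one on N2, one on C7, four in all.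

Now the second reaction, whose reactant is `C=[C:11](/[N:9]=C/N)[C:6](N)=O`. Its centre is C11, an alkene carbon doubly bonded to a terminal methylene group. C11 bears two substituents. One is a primary amide group, bound through its carbonyl carbon C6. The other is N9, the imine nitrogen of an amidine: N9 is doubly bonded to a carbon with one hydrogen, and that carbon carries an amino group. The changes are two. C6-N9 forms and C6-C11 breaks. The amide carbon moves from C11 to the neighbouring N9, and every atom stays in the one molecule. The product, `C=[C-:11]/[N+:9](C=[NH2+])=[C:6](\N)[O-]`, is drawn with four formal charges: a negative one on C11, a positive one on N9, a positive one on the former amino nitrogen of the amidine, which is now doubly bonded to its carbon, and a negative one on the amide oxygen. C6 is drawn with a double bond to N9, while the bond from C6 to its oxygen and the bond from N9 to the amidine carbon both drop from double to single. The bonds to hydrogen in the reactant are two on the methylene group, one on the amidine carbon and two on each amino group, seven in all.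

Where are the two alike, read off the drawings alone? Each starts from a single open-chain molecule. In each a carbonyl carbon is cut from a carbon neighbour, and in each a nitrogen receives a new bond. In each the hydrogens sit on the same atoms at the end as at the start. Where do they part? In one the carbonyl carbon is cut free on both sides and departs with its oxygen; in the other it keeps its oxygen and its amino group and stays bound to the chain through nitrogen. One ends in a neutral chain beside carbon monoxide, the other in a chain drawn with separated charges. The groups differ too: hydroxyl groups on nitrogen here, an alkene, an amidine and a primary amide there. On the count of molecules and on the hydrogens, the first reaction turns one molecule into two, the second reaction one into one; in neither is a hydrogen among the atoms whose bonds form or break.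

Each barrier is counted from the minimum at the reactant end of the path; all stand at ωB97M-V/def2-TZVP on geometries from B3LYP-D3(BJ)/def2-SVP in the gas phase. A frequency calculation at B3LYP-D3(BJ)/def2-SVP gives the zero-point and thermal terms; the temperature is 298.15 K. From electronic energy to free energy, the first reaction's barrier in kcal/mol reads 80.9 (electronic energy), 77.2 (zero-point energy added), 77.6 (enthalpy), 77.2 (free energy, harmonic, 1 atm), 76.8 (free energy, low modes after Grimme, 1 M). From electronic energy to free energy, the second reaction's barrier in kcal/mol reads 78.5 (electronic energy), 76.8 (zero-point energy added), 76.4 (enthalpy), 77.4 (free energy, harmonic, 1 atm), 77.2 (free energy, low modes after Grimme, 1 M). A move of the standard state from 1 atm to 1 M changes neither free-energy barrier: one species goes in and one saddle point comes out in each reaction. The low modes' treatment after Grimme moves the first reaction's barrier by about -0.4 and the second's by about -0.3 kcal/mol in the last step, apart from the standard state.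

For the expulsion of carbon monoxide and the shift of the amide carbon, adding zero-point energy moves the first reaction's barrier by -3.7 and the second reaction's by -1.7 kcal/mol: the first reaction's step is the lower by 2.0 kcal/mol. With the bonds to hydrogen tallied on the board in mind, above 2,500 cm-1 the first reaction has four modes in the reactant and four at the saddle point, the second seven and seven; in both the first count equals the number of bonds to hydrogen atoms. For the chain that splits and the chain that rearranges, of the two zero-point steps the modes above 2,500 cm-1 give -0.1 in the first reaction and -0.5 kcal/mol in the second, about the same; all other modes together give -3.6 and -1.2 kcal/mol. Set among other pairs of a fragmentation and a rearrangement, the zero-point step is the lower for the reaction whose molecule ends as more, as in 62 of 100 pairs of this kind. Among fragmentations, the first reaction's zero-point step, -3.7 kcal/mol, lies between the first and the last tenth of the 2,587 reactions in which one molecule ends as more: median -4.0, first and last tenth -5.8 and -2.3 kcal/mol. Among rearrangements within one molecule, the second reaction's zero-point step, -1.7 kcal/mol, lies between the first and the last tenth of the 6,539 reactions in which one molecule stays one: median -2.2, first and last tenth -3.8 and -0.9 kcal/mol. Back to the question we opened with, for the carbon monoxide expulsion and the amide shift: in electronic energy the first reaction's barrier is the higher by 2.4 kcal/mol; in free energy (low modes after Grimme, 1 M) the two lie within 1.0 kcal/mol of each other: the gap has closed to within that mark.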